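Here is today's step on the board: `C/[C:2]([OH:5])=[CH:8]/[CH:9]=O>>C[C:2]#[CH:8].O=[CH:9][OH:5]`. The forecaster thought at once of a four-center fragmentation. What can you read off the drawing? C2 carries the methyl group and the hydroxyl oxygen O5, and C8 links C2 to the aldehyde carbon C9. Which bonds change? C9-O5 forms, C9-C8 and C2-O5 break, and C2-C8 rises to a triple bond, so C2, O5, C9 and C8 make up the ring of four atoms at the transition state. The hydrogen on O5 stays where it is.

The forecaster mistook this step, whose reverse really adds formic acid's C9-O5 single bond across propyne's triple bond, for the reverse of a cycloaddition of a carbonyl across a double bond. It judged that to be a thermally disfavored four-electron process, so the barrier should be high. The forecaster thought the lone pairs on O5 could help a little by reaching for C9. Where along the path should the saddle point sit? The forecaster judged the conjugated reactant to be stabilized, and it expected products with little to offer against that. It concluded that the step should run uphill and that the transition state should be late. And the lengths? For the partial bonds it expected long and similar values. It reasoned that oxygen should bond to carbon at shorter range, so C9-O5 should stay slightly shorter than C9-C8.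

Now open the calculation, and begin with the new carbon-oxygen bond. The calculation sets C9-O5 at 1.34 Å at the product end of the path beside C9-O5 at 1.57 Å at the transition state. The forecast of 1.90 Å for C9-O5 was 0.33 Å too long. Computed values for the carbon-carbon bond run from C9-C8 at 1.43 Å at the reactant end of the path to C9-C8 at 1.76 Å at the transition state. As for this breaking bond, the forecast of 2.00 Å for C9-C8 was 0.24 Å too long. The bond that O5 gives up spans C2-O5 at 1.32 Å at the reactant end of the path to C2-O5 at 2.01 Å at the transition state.

You need one definition for the next stretch: by bond order is meant the Wiberg bond order in the IAO basis, by charge the IAO charge, at B3LYP-D3(BJ)/def2-SVP. Across the three bonds that form or break, you find a bond order of 0.69 for C9-O5 at the transition state, a bond order of 0.58 for C9-C8 and a bond order of 0.30 for C2-O5. The bond C2-C8 shows a bond order of 2.19 for C2-C8. The bond order of C2-O5 at the transition state, 0.30, is smaller than that of C9-C8, 0.58. Put as progress, C9-O5 has made 62% of its change in bond order at the transition state, and C9-C8 has made 53% of its change in bond order. And the third bond? C2-O5 has made 76% of its change in bond order. C2-O5 is further along than C9-C8 at the transition state. On average the three forming and breaking bonds stand at 63% of their change in bond order at the transition state, with a synchronicity of 0.90 at the transition state. Where on the path does that put the saddle point? The blind forecast that the transition state would be late holds: this is a late transition state.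

Finally, how high is the climb? One convention comes with the energies: what follows is electronic energy at ωB97M-V/def2-TZVP on geometries from B3LYP-D3(BJ)/def2-SVP in the gas phase wherever nothing else is named, with each barrier counted from the minimum at the reactant end of the path. For the whole step you have a 35.0 kcal/mol reaction energy in electronic energy between the minima at the two ends of the path at ωB97M-V/def2-TZVP//B3LYP-D3(BJ)/def2-SVP in the gas phase. Now the barrier. Keeping the structures of the saddle point and of the minima on both sides as B3LYP-D3(BJ)/def2-SVP gave them, the barrier in electronic energy above the minimum at the reactant end of the path in the gas phase is 95.8 kcal/mol at B3LYP-D3(BJ)/def2-SVP, 93.1 kcal/mol at M06-2X/def2-TZVP and 91.9 kcal/mol at ωB97M-V/def2-TZVP. The blind forecast of 58.0 kcal/mol for the barrier in electronic energy above the minimum at the reactant end of the path at ωB97M-V/def2-TZVP//B3LYP-D3(BJ)/def2-SVP in the gas phase was 33.9 kcal/mol too low.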